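The forecaster could see the drawn structures, the list of bonds that change, and the method that was to be used. It could see no energy, no distance and no bond order from the calculation. The reactant is `C=[C:6]([O:3]C)[CH2:5][C:4](=C)C`, a chain in which the methylene carbon C5 joins two alkene carbons. One of them, C6, bears the methoxy oxygen O3. The other, C4, bears a methyl group. The products are `C=[C:6]=[CH2:5]` and `C=[C:4](C)[O:3]C`. Reading one side against the other, C4-O3 forms, C4-C5 breaks and C6-O3 breaks, while C6-C5, drawn single in the reactant, rises to a double bond in the three-carbon product. The reacting atoms O3, C6, C5 and C4 make a ring of four atoms at the transition state.

The forecaster reasoned that a ring this small would be cramped and would give a poor orbital match. It thought that moving an oxygen with its lone pairs over such a ring should be costly in itself. The forecaster judged that the methoxy group would stabilise reactant and product about equally, and it thought the methyl group on C4 would help only a little. The forecaster argued that the cumulated diene among the products should be less stable than the plain alkene it replaces. On those reasons it expected a high barrier. The forecaster concluded that the transition state should look like the products, and it guessed a late one. It pictured C4-C5 as largely broken there, and it expected C6-O3 to be stretched a good deal as well.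

Bond orders (Wiberg, IAO basis) and IAO charges are ours, at B3LYP-D3(BJ)/def2-SVP on the geometries of the RGD1 data set. The saddle point and the energies are that set's own: electronic energies at B3LYP-D3/TZVP in the gas phase, each side as the set optimised it, each molecule on its own. The set assigned the saddle point to this reaction with a trained classifier, and it reports no path followed from it at a DFT level.

Begin with the geometry of the four-atom ring. For the carbon-carbon bond that has to go, the optimised saddle point has C4-C5 at 2.22 Å at the transition state. On that distance, the forecast of 2.20 Å for C4-C5 came out 0.02 Å too short, which counts as a hit. The second bond to be given up is the one between the oxygen and its old carbon, and here the structure shows C6-O3 at 1.50 Å. The forecast of 1.90 Å for C6-O3 came out 0.40 Å too long. The new bond to oxygen appears as C4-O3 at 1.60 Å.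

The bond orders put the same picture in another currency. In them, the bond order of C4-C5 at the transition state, 0.35, is smaller than that of C6-O3, 0.77. The remaining two ring bonds come out as C4-O3 with a bond order of 0.65 at the transition state and C6-C5 with a bond order of 1.25.

How far has each bond come, as a share of its whole change between reactant and product? For the two bonds at C4: C4-C5 stands at 65% of its change in bond order, and C4-O3 stands at 63% of its change in bond order. For the old bond to oxygen, C6-O3 stands at 27% of its change in bond order. Set side by side, at the transition state, C6-O3 is less advanced than C4-C5. For the ring as a whole the analysis has a synchronicity of 0.76 at the transition state. Over the whole ring, on average the three forming and breaking bonds stand at 52% of their change in bond order at the transition state. As for where the saddle point sits between the two sides, the blind forecast that the transition state would be late does not hold: the transition state is central.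

Now the energies. Splitting the chain into its two products comes with a 36.1 kcal/mol reaction energy. Putting the two products back into one chain faces a 60.1 kcal/mol reverse barrier above the separate products. In the forward direction the calculation finds a 96.2 kcal/mol barrier above the reactant. Against that figure, the blind forecast of 60.0 kcal/mol for the barrier came out 36.2 kcal/mol too low.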